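Start with the drawing: `c1csc([C:3]#[CH:6])c1.C[S:2][OH:9]>>C[S@@:2](/[CH:6]=[CH:3]/c1cccs1)=[O:9]`. The alkyne has a thiophene ring on C3, attached through the ring carbon next to the ring sulfur, while C6 at the other end of the triple bond carries a single hydrogen. That makes this a terminal alkyne with one aromatic-looking ring partner on its inner carbon. Its partner is methanesulfenic acid, a small molecule in which S2 bears a methyl group and O9, and O9 bears H9. Three drawn bond changes make up the reaction. O9-H9 breaks as H9 leaves oxygen. C3-H9 forms, placing that hydrogen on the carbon that holds the ring. C6-S2 forms, joining the sulfur of the acid to the terminal carbon. The triple bond between C3 and C6 drops to a double bond. In the product, C3 now bears the former H9 next to the thiophene ring, C6 now bears S2, and S2 now holds O9 by a double bond.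

For this reaction's class there is a card (the numbers of one class's reactions, counted together), made from 43 reactions that we computed ourselves; as drawn, each is a syn addition of a sulfenic acid to an alkyne over five centres, giving the vinyl sulfoxide; they all pair a terminal alkyne with methanesulfenic acid or another sulfenic acid; for each the path counted is the one that forms the new stereogenic double bond in the (E) form. The card's members are told apart by the group on the triple bond and the group on the sulfur of a sulfenic acid; no other drawn feature differs among them. Measured from the separated molecules, every barrier here is an electronic energy at ωB97M-V/def2-TZVP//B3LYP-D3(BJ)/def2-SVP in the gas phase. The barriers on the card centre on a median of 14.5 kcal/mol and, for eight of ten, stay between 9.9 kcal/mol and 17.8 kcal/mol. As an estimate for a member left out, the median of the others has a mean absolute error of 2.6 kcal/mol; for 42% of the members it lies within two kcal/mol. Made without this reaction, the estimate is 14.6 kcal/mol. Calculated, this reaction's barrier is 12.8 kcal/mol. This reaction's barrier falls inside the span of eight of ten of the card's barriers. The estimate came out 1.8 kcal/mol too high, a miss smaller than the card's mean error of 2.6 kcal/mol. At the saddle point, for C3-H9 eight of ten of the card's reactions have 1.41 Å to 1.57 Å, the card estimates 1.49 Å, and the calculation gives 1.53 Å; for C6-S2 eight of ten of the card's reactions have 2.28 Å to 2.38 Å, the card estimates 2.33 Å, and the calculation gives 2.30 Å; for O9-H9 eight of ten of the card's reactions have 1.09 Å to 1.19 Å, the card estimates 1.14 Å, and the calculation gives 1.11 Å.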